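How close can a forecast made from the structures alone come to the calculated barrier and transition state of this step?

Let us begin with what the forecaster could see, and what it could not. It had the structures, the bonds that change, the level and the medium. It had no number of the calculation, neither an energy nor a length. Here is the step as it stood in front of it: `[CH2:9]=[N+:4]=[N-:1].Fc1c(F)c(F)c(C[C:7]#[CH:2])c(F)c1F>>Fc1c(F)c(F)c(C[C:7]2=[CH:2][N:1]=[N:4][CH2:9]2)c(F)c1F`.

As drawn, from left to right, this step is a 1,3-dipolar cycloaddition of a diazo compound to an alkyne.

Partner A is `[CH2:9]=[N+:4]=[N-:1]`, which bears N1, N4 and C9, and partner B is `[CH:2]#[C:7]Cc1c(F)c(F)c(F)c(F)c1F`, which bears C2 and C7.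

Follow the labels through with me. In partner A, C9 is the carbon end, N4 the central nitrogen and N1 the terminal nitrogen. In partner B, C2 is the terminal alkyne carbon with its hydrogen. C7 is the inner alkyne carbon, and it carries a methylene group joined to a ring of six carbons with five fluorine atoms. Two bonds form, C9-C7 and N1-C2, and they close a ring of five atoms: C7, C2, N1, N4 and C9. As drawn, C9-N4 drops to a single bond, and C7-C2 goes from a triple to a double bond.

Now the forecaster's reasoning, one thought at a time. The forecaster reasoned that C9 was the nucleophilic end of the dipole and N1 the electrophilic end. It thought C2 the more accessible alkyne carbon. It judged the pairing of C9 with C7 and of N1 with C2 to be the less natural orientation. The forecaster assumed that the fluorinated ring would reach C7 only weakly through the methylene group. It expected a slight help from that ring through lowered alkyne orbitals, and it expected the group to hinder C9 on its way to C7. From this the forecaster concluded that the barrier would lie somewhat above that of a bare alkyne with a simple dipole. The forecaster expected the step to release a great deal of energy, and it reasoned that the transition state should be early with both new bonds still long. It thought C9 the softer terminus with the stronger interaction. It expected C9-C7 to be the shorter bond, and it expected N1-C2 to trail.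

Now to the calculation. The optimised structure of the saddle point has a single imaginary frequency of 469i cm-1. Along the path the bonds change in one stage.

One convention comes ahead of any energy: unless something else is named, an energy here is an electronic energy at ωB97M-V/def2-TZVP on geometries from B3LYP-D3(BJ)/def2-SVP in the gas phase and a barrier is counted from the separated molecules. Keeping the structures of the saddle point and of the minima on both sides as B3LYP-D3(BJ)/def2-SVP gave them, the barrier in electronic energy above the separated molecules in the gas phase is 13.4 kcal/mol at B3LYP-D3(BJ)/def2-SVP, 17.0 kcal/mol at B3LYP/6-31G(d), 16.1 kcal/mol at M06-2X/6-311+G(d,p), 12.6 kcal/mol at PBE0-D3(BJ)/def2-SVP and 16.6 kcal/mol at ωB97M-V/def2-TZVP. The blind forecast of 16.5 kcal/mol for the barrier in electronic energy above the separated molecules at ωB97M-V/def2-TZVP//B3LYP-D3(BJ)/def2-SVP in the gas phase proved 0.1 kcal/mol too low, which counts as a hit.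

What do the two partners pay to reach their shapes at the saddle point? The electronic distortion energy of partner A at B3LYP-D3(BJ)/def2-SVP in the gas phase, 16.7 kcal/mol, is larger than that of partner B, 9.7 kcal/mol. Set against that, the two bent partners meet with an electronic interaction energy of -12.9 kcal/mol between the two distorted partners at the transition state at B3LYP-D3(BJ)/def2-SVP in the gas phase. Turn next to the frontier orbitals of the separate partners. The gap from the HOMO of partner B to the LUMO of partner A at B3LYP-D3(BJ)/def2-SVP, 5.9 eV, is larger than the gap from the HOMO of partner A to the LUMO of partner B at B3LYP-D3(BJ)/def2-SVP, 5.0 eV.

Now the geometry of the saddle point, one contact at a time. The carbon-carbon contact shows C9-C7 measuring 2.24 Å at the transition state. The forecast of 2.24 Å for C9-C7 proved exactly right, which counts as a hit. The contact between nitrogen and carbon shows N1-C2 measuring 2.33 Å. The forecast of 2.38 Å for N1-C2 proved 0.05 Å too long, which counts as a hit. The finished ring, for comparison, has C9-C7 measuring 1.49 Å at the product end of the path and N1-C2 measuring 1.43 Å. The motion across the saddle point can be split up as well. Of the stretching of the two forming bonds in the imaginary mode, C9-C7 makes up 66%.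

Lengths are one yardstick, and there is a second one. By bond order is meant the Wiberg bond order in the IAO basis, by charge the IAO charge, at B3LYP-D3(BJ)/def2-SVP. The two new contacts stand at a C9-C7 bond order of 0.31 at the transition state and an N1-C2 bond order of 0.26. Within the partners, the calculation has a C9-N4 bond order of 1.32, a C7-C2 bond order of 2.57 and an N4-N1 bond order of 2.31. C9-C7 stands at 30% of its change in bond order. N1-C2 stands at 23% of its change in bond order. The two forming bonds have made 27% of their change in bond order on average. That brings us to the position of the saddle point on the path: the blind forecast that the transition state would be early holds: the saddle point is early.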